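`CCOc1cccc([C:6]#[N+:9][S-:2])c1.[CH:7]#[CH:1]>>CCOc1cccc(-[c:6]2[n:9][s:2][cH:1][cH:7]2)c1`

`COCc1cccc([C:6]#[N+:9][S-:2])c1.[CH:7]#[CH:1]>>COCc1cccc(-[c:6]2[n:9][s:2][cH:1][cH:7]2)c1`

Read from left to right, both reactions drawn here are of one class: each is a 1,3-dipolar cycloaddition of a nitrile sulfide to an alkyne.

The single change between the two structures is one group on the benzene ring: the ethoxy member carries an ethoxy group at the position where the methoxymethyl member carries a methoxymethyl group. In the ethoxy member, an oxygen is bonded directly to the ring and bears a two-carbon chain. In the methoxymethyl member, a methylene carbon is bonded to the ring, and that carbon bears an oxygen with a methyl group on it. Everything else in the two reactions is the same. Each ring also carries the nitrile sulfide, a chain of three atoms: C6 is bonded to the ring, triple-bonded to N9, and N9 is bonded to S2, with a positive charge drawn on N9 and a negative charge on S2. The partner in both reactions is acetylene, with its triple bond between C7 and C1. Two bonds form, C6-C7 and S2-C1, and no bond breaks as drawn. The changed group sits further off from the reacting atoms: it stands meta to the ring carbon that holds C6, and it is on no reacting atom and next to none. Each product is an isothiazole with the substituted benzene ring still attached. The new ring runs C6, N9, S2, C1, C7, and the benzene ring stays on C6.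

The zero of both barriers is the separated molecules; no structure is optimised anew for either level: the geometries are those of B3LYP-D3(BJ)/def2-SVP; two barriers that lie 1.0 kcal/mol or less apart count as too close to call; the barriers are given in electronic energy, in the gas phase.

At B3LYP/def2-SVP, the ethoxy member has a barrier of 13.8 kcal/mol and the methoxymethyl member one of 12.2 kcal/mol; the gap is 1.6 kcal/mol, and the lower barrier is the methoxymethyl member's.

At B3LYP-D3(BJ)/def2-SVP the calculation gives 7.3 kcal/mol for the ethoxy member and 6.3 kcal/mol for the methoxymethyl member; at 1.0 kcal/mol apart the two are too close to call.

Set against B3LYP/def2-SVP, B3LYP-D3(BJ)/def2-SVP moves the ethoxy member's barrier by -6.5 kcal/mol and the methoxymethyl member's by -5.9 kcal/mol; the gap between the two, counted as the methoxymethyl member's barrier less the ethoxy member's, changes from -1.6 kcal/mol to -1.0 kcal/mol, by 0.6 kcal/mol.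

Among 312 counted pairs that 247 reactions of the class form, the median size of a barrier's move is 7.7 kcal/mol, that of a gap's move 0.3 kcal/mol; 0.8 kcal/mol or less is the move of eight gaps in ten; 111 of the pairs have a gap that is called at B3LYP/def2-SVP: at B3LYP-D3(BJ)/def2-SVP the order is kept in 79 of these, turned round in 5 and too close to call in 27; the count takes in this pair too.

For a further pair of this class, the estimate of the gap at B3LYP-D3(BJ)/def2-SVP is the gap at B3LYP/def2-SVP, to within 0.8 kcal/mol in eight cases of ten; against a gap's 0.3 kcal/mol, a barrier's own median move is 7.7 kcal/mol: twice as much or more; none of these numbers says how accurate either level is.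

Here the gap moves by 0.6 kcal/mol, which is within the allowance of 0.8 kcal/mol; the methoxymethyl member has the lower barrier at B3LYP/def2-SVP; at B3LYP-D3(BJ)/def2-SVP the two are too close to call.

How often such an estimate holds was counted on some computed cases of the class; for further cases it may hold less often.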